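`C1CC1[C:6]#[CH:1].C[BH:8]C`

C1-B8, C6-H8 and B8-H8 are the bonds made and broken in `C1CC1[C:6]#[CH:1].C[BH:8]C>>C[B:8](C)/[CH:1]=[CH:6]/C1CC1`. The step drawn here, read from left to right, is a hydroboration of an alkyne by a free monomeric borane, boron and hydrogen adding to one side over four centres. What are the molecules on the left? One is ethynylcyclopropane, a three-membered carbon ring carrying a terminal alkyne. The other is dimethylborane. Where are the reacting atoms? C1 is the end carbon of the alkyne and bears a hydrogen of its own, while C6 is the inner alkyne carbon, the one bonded to the ring. B8 is the boron of the borane, and H8 is the hydrogen on it. What is new on the right? C1-B8 forms, joining boron to the end carbon, and C6-H8 forms on the inner carbon. And what is gone? B8-H8 breaks. You will also see that C1-C6, a triple bond on the left, is a double bond on the right. The right side is one molecule, the alkenylborane `C[B:8](C)/[CH:1]=[CH:6]/C1CC1`. Across C1-C6 you read B8 and the ring trans as drawn. H8 and B8 stand cis. Both reaction energies are taken between the separate, relaxed molecules of the two sides, the reactant side's energy being taken off the product side's; energies, geometries and harmonic frequencies alike come from B3LYP-D3(BJ)/def2-SVP, gas phase; the class is one in which two molecules become one. This step has an electronic reaction energy of -55.9 kcal/mol; with zero-point energy it stands at -51.3 kcal/mol: a correction of +4.6 kcal/mol. Joining two molecules into one turns part of their free motion into vibrations; each vibration holds zero-point energy even at absolute zero, and the product side carries more of that energy. Whatever the class, over 22,029 computed steps in which two molecules become one, the largest with 28 non-hydrogen atoms, the corrections have their median at +4.5 kcal/mol; +3.4 kcal/mol to +5.6 kcal/mol holds four in five; without a class to go by, the estimate is the electronic reaction energy plus 4.5 kcal/mol, give or take 1.1 kcal/mol. That count is mostly of cycloadditions, though, and a whole class of any kind can lie outside its margin. The 104 steps counted for this class have their median correction at +4.4 kcal/mol, and four in five of the corrections lie between +3.8 kcal/mol and +4.6 kcal/mol; the step told here stands at the upper end of that range. The reaction energy with zero-point energy of a further step of this class is estimated by its electronic reaction energy plus 4.4 kcal/mol, the margin being 0.6 kcal/mol (how far that range reaches from its median); neither margin says how accurate a reaction energy is at this level: each measures the spread of the correction. Worked on this step, the rule by the count of molecules gives -51.4 kcal/mol; computed: -51.3 kcal/mol; 0.1 kcal/mol apart, inside the count's margin of 1.1 kcal/mol. Worked with the class's median, -55.9 kcal/mol plus 4.4 kcal/mol comes to -51.5 kcal/mol, 0.2 kcal/mol from the computed -51.3 kcal/mol, inside the class's margin of 0.6 kcal/mol; on this step the rule by the count of molecules is the closer of the two.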